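Two bonds have to be made in `O=[C:2]=[C:3](F)F.C[Si](C)(C)[C:5]#[C:6]S(C)(=O)=O>>C[Si](C)(C)[C:5]1=[C:6](S(C)(=O)=O)[C:2](=O)[C:3]1(F)F`: C3-C5 and C2-C6. As drawn, C3-C2 drops to a single bond and C6-C5 goes from a triple bond to a double bond, with every other bond of the two molecules staying in place. The step drawn here, read from left to right, is a [2+2] cycloaddition of a ketene with an alkyne to a cyclobutenone. A second start with the sulfonyl group turned by a quarter turn about its bond to the alkyne carbon led to another saddle point, higher in electronic energy (b3lyp-d3bj with def2-svp), so the saddle point given here is the lower of the two found, and its barrier is not shown to be the lowest.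

Partner A is `O=[C:2]=[C:3](F)F`, which bears C2 and C3, and partner B is `C[Si](C)(C)[C:5]#[C:6]S(C)(=O)=O`, which bears C5 and C6. On partner A, C2 carries the oxygen and C3 carries two fluorines. On partner B, C5 carries the trimethylsilyl group and C6 the methylsulfonyl group. The drawing pairs C3 with C5 and C2 with C6. The product has a four-membered ring. C2 keeps its oxygen as the ring ketone, C3 keeps both fluorines, and the silyl and sulfonyl groups end up on neighbouring ring carbons.

A synthetic chemist reading this drawing has some plain questions. Do the two new bonds close at one pace? Which partner gives electrons to which? What does it cost to bend each partner into shape? And how high is the climb?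

Start with the geometry. How long are the new bonds at the saddle point? The optimised structure has lengths of 2.86 Å for C3-C5 and 2.05 Å for C2-C6 at the transition state. The path ends with C3-C5 at 1.53 Å at the product end of the path and C2-C6 at 1.50 Å.

Now a measure for the bonds: the charges are IAO charges and the bond orders are of Wiberg's kind, in the IAO basis, at B3LYP-D3(BJ)/def2-SVP. Which of the two new bonds has come further? The calculation finds a bond order of 0.07 for C3-C5 at the transition state and a bond order of 0.28 for C2-C6. The two multiple bonds of the drawing stand at a bond order of 1.51 for C3-C2 and a bond order of 2.51 for C6-C5. C3-C5 has covered 7% of the way to its product bond order, and C2-C6 has covered 28% of the way to its product bond order. At the transition state, C3-C5 is less advanced than C2-C6. The two forming bonds have made 18% of their change in bond order on average at the transition state. Where does this point lie between the two ends of the path? The saddle point is early.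

Which way do the electrons go? The frontier orbitals come in here: the gap from the HOMO of partner A to the LUMO of partner B at B3LYP-D3(BJ)/def2-SVP, 5.6 eV, is larger than the gap from the HOMO of partner B to the LUMO of partner A at B3LYP-D3(BJ)/def2-SVP, 5.0 eV. Partner B has given up 0.17 e of charge at the transition state, and partner A has taken up 0.17 e of charge at the transition state.

What about the price of bending the two molecules? For the energies, energies are given in electronic energy at ωB97M-V/def2-TZVP//B3LYP-D3(BJ)/def2-SVP in the gas phase and a barrier is counted from the separated molecules, unless something else is named. The electronic distortion energy of partner B at B3LYP-D3(BJ)/def2-SVP in the gas phase, 2.4 kcal/mol, is smaller than that of partner A, 11.6 kcal/mol. Set against that cost stands an electronic interaction energy of -16.9 kcal/mol between the two distorted partners at the transition state at B3LYP-D3(BJ)/def2-SVP in the gas phase.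

How high is the climb, then? The step has a barrier that comes to 3.9 kcal/mol above the separated molecules, in electronic energy at ωB97M-V/def2-TZVP//B3LYP-D3(BJ)/def2-SVP in the gas phase. And where does the step end? It ends with a reaction energy that comes to -71.4 kcal/mol between the separate, relaxed molecules of the two sides, in electronic energy at ωB97M-V/def2-TZVP//B3LYP-D3(BJ)/def2-SVP in the gas phase.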